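Which bonds change when this ether rearranges, and how does the change run along the path?

Start with what the drawing shows: `C[C:6](=[CH2:8])[O:9][CH2:4]/[CH:5]=[CH:7]/c1cccc(Cl)c1>>C[C:6]([CH2:8][C@@H:7](c1cccc(Cl)c1)[CH:5]=[CH2:4])=[O:9]`. On the left, C6 carries a methyl group and a double bond to the methylene end C8, and its other bond goes to the ether oxygen O9. O9 is joined to the methylene carbon C4, C4 to C5, and C5 by a double bond to C7, which bears a benzene ring with a chlorine on it. On the right, C6 has become a ketone carbon, and C7 carries the ring, the vinyl group made of C5 and C4, and the chain through C8. So C8-C7 forms and O9-C4 breaks. C6-O9 and C4-C5 each rise to a double bond. C8-C6 and C5-C7 each drop to a single bond.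

As drawn, from left to right, this step is a Claisen-type [3,3]-sigmatropic rearrangement of an allyl vinyl or allyl aryl ether, sulfide or amine.

At the transition state the reacting atoms form a ring of six atoms, in the shape of a boat.

Before any number, consider what a forecaster reasoned from these structures. The forecaster expected the aryl group on C7 to lower the barrier somewhat, and it reasoned that the boat shape would add a penalty on top. The forecaster reasoned that O9-C4 would change before C8-C7 because the oxygen lone pair would be pushing while C8 and C7 would still be apart. The aryl group on C7 should reinforce that, in the forecaster's view. The forecaster pictured a strongly exothermic step and concluded that its transition state would be central. The forecaster expected one smooth stage through a single saddle point.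

Now to the calculation. What follows is electronic energy at B3LYP-D3(BJ)/def2-SVP in the gas phase, with each barrier counted from the minimum at the reactant end of the path, wherever nothing else is named. By bond order is meant the Wiberg bond order in the IAO basis, by charge the IAO charge.

Where does the transition state lie? 42% of the stretch of the path in which the bonds change lies before the transition state. Now look at C8-C7 and O9-C4: the point at 42% of the stretch of the path in which the bonds change has an electronic energy at B3LYP-D3(BJ)/def2-SVP in the gas phase of 28.4 kcal/mol above the minimum at the reactant end of the path, with 2.44 Å for C8-C7 (bond order 0.27), 2.01 Å for O9-C4 (0.36).

How high is the climb? The calculation finds a 34.8 kcal/mol barrier in electronic energy above the minimum at the reactant end of the path at ωB97M-V/def2-TZVP//B3LYP-D3(BJ)/def2-SVP in the gas phase. Beside it stands a 28.4 kcal/mol barrier in electronic energy above the minimum at the reactant end of the path at B3LYP-D3(BJ)/def2-SVP in the gas phase. The blind forecast of 31.0 kcal/mol for the barrier in electronic energy above the minimum at the reactant end of the path at B3LYP-D3(BJ)/def2-SVP in the gas phase came out 2.6 kcal/mol too high.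

Next, the placing of the saddle point: the blind forecast that the transition state would be central holds: judged by how far the bond changes have come at the transition state, 45% on average (under 40% early, over 60% late), the transition state is central; the per cent of the stretch says where it lies on the way, which is another measure.

Do C8-C7 and O9-C4 change together or one after the other? The blind forecast that O9-C4 would change before C8-C7 along the path holds: along the path O9-C4 changes before C8-C7. O9-C4 is further along than C8-C7 at the transition state. O9-C4 has made half of its change by 34% of the stretch of the path in which the bonds change, and C8-C7 has made half of its change by 60% of that stretch.

Seen over the whole stretch, the blind forecast that the path would run in one stage holds: along the path the bonds change in one stage.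

Then take C8-C7 and O9-C4 once more: the point at 100% of the stretch of the path in which the bonds change has an electronic energy at B3LYP-D3(BJ)/def2-SVP in the gas phase of 2.4 kcal/mol above the minimum at the reactant end of the path, with 1.70 Å for C8-C7 (bond order 0.88), 2.52 Å for O9-C4 (0.02). The point at 100% of that stretch is not the path's end: its energy stands 16.9 kcal/mol above the minimum at the product end of the path. The calculation gives a reaction energy that comes to -14.5 kcal/mol in electronic energy between the minima at the two ends of the path at B3LYP-D3(BJ)/def2-SVP in the gas phase.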